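In the step `CC(=O)O[C:4]1=[CH:1][C@:9](C)([C:2](C)=O)[CH:7]=[CH:8]1>>CC(=O)O[C:4]1=[CH:8][C@@H:7]([C:2](C)=O)[C:9](C)=[CH:1]1`, the bond C2-C7 has to be made and the bond C2-C9 has to be broken. The step drawn here, read from left to right, is a [1,5]-sigmatropic shift of an acyl group around a cyclopentadiene ring.

The reactant `CC(=O)O[C:4]1=[CH:1][C@:9](C)([C:2](C)=O)[CH:7]=[CH:8]1` is a cyclopentadiene whose five ring atoms run C4, C1, C9, C7, C8 around the ring. Two ring double bonds are drawn, C4-C1 and C7-C8, and the single bond C8-C4 links them. C9 is the one saturated ring atom: it carries no hydrogen, bears a methyl group and an acetyl group, and is a stereocentre. The acetyl group is attached through its carbonyl carbon, C2, which also carries the carbonyl oxygen and a methyl group of its own. C4 bears an acetoxy group, attached through the ester oxygen, and C1 stands between C4 and C9. C1, C7 and C8 each bear one hydrogen. C7, the ring neighbour of C9 on the other side, is the atom that receives C2. Four ring bonds change their order in the same step: C9-C1 rises to a double bond, C8-C4 rises to a double bond, C7-C8 drops to a single bond and C4-C1 drops to a single bond. In the product `CC(=O)O[C:4]1=[CH:8][C@@H:7]([C:2](C)=O)[C:9](C)=[CH:1]1`, C7 is the saturated ring atom and the new stereocentre, bearing its hydrogen and the acetyl group. C9 bears the methyl group alone and belongs to the new double bond C9-C1, and the acetoxy group on C4 now stands on the new double bond C8-C4.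

Counted from the reactant at its lowest located minimum: electronic energies, gas phase, geometries from B3LYP-D3(BJ)/def2-SVP throughout. This step's barrier reads 28.6 kcal/mol at M06-2X/def2-TZVP and 30.1 kcal/mol at ωB97M-V/def2-TZVP, a move by +1.5 kcal/mol. Among the 136 steps of its class computed alike the median move is +1.6 kcal/mol; between +1.2 kcal/mol and +1.9 kcal/mol lie eight of ten: this step lies inside that span. The barrier at M06-2X/def2-TZVP with the class's median added came within 0.4 kcal/mol of the barrier at ωB97M-V/def2-TZVP in eight of ten or more of these steps: allow for as much on a next step of the class. This step's own sum, 30.2 kcal/mol, misses its barrier at ωB97M-V/def2-TZVP by 0.1 kcal/mol: within the allowance; without the median added the miss is 1.5 kcal/mol; this step is one of the 136 steps counted.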